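In `[CH:3]#[N+:6][CH2-:7].CN(C)[CH:8]=[CH2:5]>>CN(C)[C@@H:8]1[CH2:7][N:6]=[CH:3][CH2:5]1`, a dimethylamino group sits on C8 of the alkene `[CH2:5]=[CH:8]N(C)C`, and the other alkene carbon, C5, is a methylene end bearing two hydrogens. As drawn, from left to right, this step is a 1,3-dipolar cycloaddition of a nitrile ylide to an alkene. The ylide `[CH:3]#[N+:6][CH2-:7]` has its reacting carbons at the two ends of a three-atom chain: C3 bears one hydrogen and is triply bonded to N6, which carries the formal positive charge, and C7 is a methylene end with the formal negative charge. The product `CN(C)[C@H:8]1[CH2:5][CH:3]=[N:6][CH2:7]1` is a neutral five-membered ring holding one nitrogen. Two new bonds stand in it: C3-C5 forms between one pair of ends and C7-C8 between the other. C5-C8 drops to a single bond, and the triple bond between C3 and N6 becomes a double bond. C8 emerges as a stereocentre, bonded to C5, C7, the nitrogen of the dimethylamino group and one hydrogen. One set of geometries, optimised at B3LYP-D3(BJ)/def2-SVP, serves both levels; the comparison is of electronic energies in the gas phase; by reaction energy is meant the difference between the separate, relaxed molecules of the two sides. This step's reaction energy is -63.4 kcal/mol at B3LYP-D3(BJ)/def2-SVP and -59.1 kcal/mol at B3LYP-D3(BJ)/def2-TZVP: a shift of +4.3 kcal/mol. Over 262 counted steps of this class, shifts run from +4.1 kcal/mol to +5.8 kcal/mol in eight cases of ten, with a median of +4.9 kcal/mol; this step is among those counted and lies inside that span. For a further step in this class, its reaction energy at B3LYP-D3(BJ)/def2-SVP plus 4.9 kcal/mol stands for the one at B3LYP-D3(BJ)/def2-TZVP, usually to within 0.9 kcal/mol, that span's farthest reach from its median; that margin is on the change of level alone. Worked on this step, -63.4 kcal/mol plus 4.9 kcal/mol makes -58.5 kcal/mol; the value computed at B3LYP-D3(BJ)/def2-TZVP is -59.1 kcal/mol; the two values lie 0.6 kcal/mol apart, inside the margin.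

How often such an estimate holds was counted on some computed cases of the class; for further cases it may hold less often.

This step's reaction energy is better taken from ωB97M-V/def2-TZVP, which on the same geometries gives -70.7 kcal/mol.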